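In `[N-:5]=[N+:1]=[O:3].Clc1ccccc1C[C:6]#[CH:9]>>Clc1ccccc1C[c:6]1[o:3][n:1][n:5][cH:9]1`, a hydrogen sits on C9 and a methylene group on C6, and that methylene group links C6 to a benzene ring with a chlorine on the ring carbon next to the point of attachment. As drawn, from left to right, this step is a 1,3-dipolar cycloaddition of nitrous oxide to an alkyne. Nitrous oxide, `[N-:5]=[N+:1]=[O:3]`, is a chain of three atoms with N1 in the middle: N1 carries the formal positive charge, N5 at one end carries the formal negative charge, and O3 at the other end has a double bond to N1. The alkyne, `Clc1ccccc1C[C:6]#[CH:9]`, has its triple bond between C6 and C9, with C6 as the internal alkyne carbon and C9 as the terminal one. Two bonds form, O3-C6 and N5-C9, one at each end of the chain. O3-N1 drops to a single bond, and C6-C9 gives up its triple bond for a double bond within the new ring. The product, `Clc1ccccc1C[c:6]1[o:3][n:1][n:5][cH:9]1`, holds a five-membered ring of O3, N1, N5, C9 and C6, in which C6 bears O3 and the methylene group, and C9 bears N5 and a hydrogen. On geometries from B3LYP-D3(BJ)/def2-SVP throughout: electronic energies in the gas phase, with barriers from the separated molecules. Between B3LYP/def2-SVP and B3LYP-D3(BJ)/def2-SVP this step's barrier moves by -4.2 kcal/mol: from 27.3 kcal/mol to 23.1 kcal/mol. In its class 119 steps are computed alike, median move -4.4 kcal/mol; eight of ten are found in the span from -5.2 kcal/mol to -3.9 kcal/mol: this step lies inside that span. Take what B3LYP/def2-SVP gives for the barrier of a next step computed alike, add the class's median, and the result estimates the B3LYP-D3(BJ)/def2-SVP barrier within an allowance of 0.8 kcal/mol: eight of ten or more of the steps counted came within the allowance. With nothing added this step's barriers at B3LYP/def2-SVP and at B3LYP-D3(BJ)/def2-SVP lie 4.2 kcal/mol apart; with the median added the sum reads 22.9 kcal/mol and misses by 0.2 kcal/mol: within the allowance. This step belongs to the 119 steps counted.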